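Where do the bonds change in this step? You find them in the six-membered ring on the left of the reaction `C[Si](C)(C)C[C:4]1=[CH:7][CH2:1][O:8][S@@:5](=O)[CH2:6]1>>C[Si](C)(C)C[C:4]([CH:7]=[CH2:1])=[CH2:6].O=[S:5]=[O:8]`. As drawn, from left to right, this step is a retro-hetero-Diels-Alder loss of sulfur dioxide from a sultine to a diene. Go round that ring with me: C4, C7, C1, O8, S5, C6, and back to C4. What sits on each atom? C4 carries the trimethylsilylmethyl group and has a double bond to C7, and C7 bears one hydrogen. C1 and C6 are both methylene carbons, C1 bonded to O8 and C6 bonded to S5. S5 is the stereocentre of the molecule: besides O8 and C6, it carries a second oxygen outside the ring, joined by a double bond. Which bonds break? Two of them: C6-S5 and C1-O8. What is new on the right? C6-C4 rises to a double bond, C7-C1 rises to a double bond, and C4-C7 drops to a single bond, with C6 and C1 now the methylene ends of the diene. O8-S5 rises to a double bond, and S5 bears two oxygens and nothing else in sulfur dioxide.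

The two barriers are taken from the reactant at its lowest located minimum; one level serves throughout, B3LYP-D3(BJ)/def2-SVP in the gas phase, for geometries and harmonic frequencies too; in this class one molecule passes through the saddle point. Zero-point energy is what a molecule's vibrations keep at absolute zero; a barrier takes in its change from starting point to saddle point. This step's barrier goes from 19.5 kcal/mol in electronic energy to 17.6 kcal/mol with zero-point energy: by -1.9 kcal/mol. Four in five of 324 counted steps of the class show a correction from -1.9 kcal/mol to -1.5 kcal/mol, median -1.7 kcal/mol; this step's correction lies at the lower end of that range. To estimate a further step of this class, take 1.7 kcal/mol off its electronic barrier and expect to be within 0.2 kcal/mol, as for at least four in five counted steps. The rule's answer for this step is 17.8 kcal/mol, the calculated barrier 17.6 kcal/mol; they part by 0.2 kcal/mol: inside the margin.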